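`O=[N+]([O-])/[CH:5]=[CH:8]/[CH:3]=[CH2:9].Fc1ccc(C[CH:4]=[O:6])cc1`

What does the group next to the aldehyde carbon do to the barrier when an aldehyde meets a nitro-substituted diene?

Let us begin with the drawing, and with what sits on the reacting atoms. Every member uses the same diene, `O=[N+]([O-])/[CH:5]=[CH:8]/[CH:3]=[CH2:9]`. Its carbon C5 carries the nitro group, and C9 is a bare methylene end. Between them lie C8 and C3, each with one hydrogen. The aldehyde brings C4 and O6, and C4 carries one hydrogen and a methylene carbon. That methylene carbon is where the members part ways.

Now read the whole change for one member, the 4-fluorophenyl one: `O=[N+]([O-])/[CH:5]=[CH:8]/[CH:3]=[CH2:9].Fc1ccc(C[CH:4]=[O:6])cc1>>O=[N+]([O-])[C@H:5]1[CH:8]=[CH:3][CH2:9][O:6][C@@H:4]1Cc1ccc(F)cc1`. Two bonds form, C5-C4 and C9-O6, and the reacting atoms form a ring of six atoms at the transition state. C5-C8 drops to a single bond, C3-C9 drops to a single bond, and C8-C3 rises to a double bond. C4-O6 drops to a single bond as well. The product, `O=[N+]([O-])[C@H:5]1[CH:8]=[CH:3][CH2:9][O:6][C@@H:4]1Cc1ccc(F)cc1`, keeps the nitro group on C5 and the side chain on C4, with O6 in the ring between C4 and C9.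

Four aldehydes are compared. In `[O:6]=[CH:4]Cc1ccc(F)cc1` and `[O:6]=[CH:4]Cc1ccc(Br)cc1` the methylene carbon bears a benzene ring with one halogen para to that carbon: fluorine in the 4-fluorophenyl member and bromine in the 4-bromophenyl member. In `[O:6]=[CH:4]Cc1c(F)c(F)c(F)c(F)c1F` the ring carries fluorine on all five free positions, and this is the pentafluorophenyl member. In `[O:6]=[CH:4]CF` a single fluorine stands directly on the methylene carbon in place of the ring, and this is the fluoro member. Grouped as drawn, three members carry a ring on that methylene carbon, and one carries its halogen on the methylene carbon itself. In each case the part that varies sits on the carbon next to C4.

Before any number, let us hear what one would expect from these drawings alone. The forecaster pictured C4 taking on partial positive character at the transition state. The forecaster reasoned that anything pulling electron density away from C4 would make that transition state harder to reach. The forecaster thought that mildly releasing or polarizable groups would ease it. The fluoro member should suffer the strongest pull, with its fluorine on the carbon next to C4. The forecaster judged that the pentafluorophenyl member would also withdraw strongly, but that the effect at C4 would be weaker through a benzylic carbon and a ring. The two para-substituted members were expected to lie close to each other. The forecaster argued that the larger and more polarizable bromine would give a softer contact and, mistakenly, a marginally less withdrawing ring; in fact a para bromine makes the ring somewhat more withdrawing than a para fluorine does. The forecaster judged that the barriers would rise in the order 4-bromophenyl member, 4-fluorophenyl member, pentafluorophenyl member, fluoro member.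

Now we need energies, and first a word on what they are: unless something else is named, an energy here is an electronic energy at ωB97M-V/def2-TZVP on geometries from B3LYP-D3(BJ)/def2-SVP in the gas phase and a barrier is counted from the separated molecules. Each member's transition state is the exo one; the endo paths are not compared here.

As to the barriers, the blind forecast that the barriers would rise in the order the 4-bromophenyl member, the 4-fluorophenyl member, the pentafluorophenyl member and the fluoro member does not hold: in rising order of the barrier in electronic energy above the separated molecules at ωB97M-V/def2-TZVP//B3LYP-D3(BJ)/def2-SVP in the gas phase: the 4-bromophenyl member, 20.5 kcal/mol, and the 4-fluorophenyl member, 20.9 kcal/mol, about the same; the fluoro member, 22.3 kcal/mol; the pentafluorophenyl member, 24.5 kcal/mol. The four barriers cover a range of 4.0 kcal/mol between the lowest and the highest value of the barrier in electronic energy above the separated molecules at ωB97M-V/def2-TZVP//B3LYP-D3(BJ)/def2-SVP in the gas phase in the series. Beside it stands a range of 3.9 kcal/mol between the lowest and the highest value of the barrier in electronic energy above the separated molecules at B3LYP-D3(BJ)/def2-SVP in the gas phase in the series.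

Now the reaction energies. In rising order of the reaction energy in electronic energy between the separate, relaxed molecules of the two sides at ωB97M-V/def2-TZVP//B3LYP-D3(BJ)/def2-SVP in the gas phase: the 4-bromophenyl member, -29.5 kcal/mol, and the 4-fluorophenyl member, -29.0 kcal/mol, about the same; the pentafluorophenyl member, -27.9 kcal/mol, and the fluoro member, -27.4 kcal/mol, about the same. Does the reaction energy go along with the barrier here?

Among the four members, in every pair that differs in both, the lower barrier in electronic energy above the separated molecules at ωB97M-V/def2-TZVP//B3LYP-D3(BJ)/def2-SVP in the gas phase goes with the lower reaction energy between the separate, relaxed molecules of the two sides; in one further pair the barrier differs though the reaction energy does not.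

Turn now to the lengths at the transition state. For the carbon-carbon bond, in rising order of the length of C5-C4 at the transition state: the 4-bromophenyl member, 2.16 Å, and the 4-fluorophenyl member, 2.16 Å, and the fluoro member, 2.18 Å, about the same; the pentafluorophenyl member, 2.22 Å. For the carbon-oxygen bond, the optimised structures have C9-O6 measuring 1.95 Å at the transition state of the fluoro member and C9-O6 measuring 1.93 Å at the transition state of the 4-bromophenyl member. Beside those stand C9-O6 measuring 1.93 Å at the transition state of the 4-fluorophenyl member and C9-O6 measuring 1.91 Å at the transition state of the pentafluorophenyl member.

How far have the two forming bonds come in terms of bonding? A definition is needed here: the bond orders are of Wiberg's kind, in the IAO basis, at B3LYP-D3(BJ)/def2-SVP. On that measure, the two forming bonds have made 42% of their change in bond order on average at the transition state of the 4-bromophenyl member, and the two forming bonds have made 42% of their change in bond order on average at the transition state of the 4-fluorophenyl member. The two forming bonds have made 41% of their change in bond order on average at the transition state of the pentafluorophenyl member, and the two forming bonds have made 39% of their change in bond order on average at the transition state of the fluoro member.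

How evenly do the two bonds share that change? In rising order of the synchronicity at the transition state: the pentafluorophenyl member, 0.90; the fluoro member, 0.96, and the 4-bromophenyl member, 0.97, and the 4-fluorophenyl member, 0.97, about the same. Looking at single members, C9-O6 and C5-C4 are about equally far along at the transition state of the 4-bromophenyl member. At the transition state of the 4-fluorophenyl member, C9-O6 and C5-C4 are about equally far along, and at the transition state of the fluoro member, C9-O6 and C5-C4 are about equally far along.

A final question is where each transition state lies along the path. The transition state of the 4-bromophenyl member is central, and the transition state of the 4-fluorophenyl member is central. The transition state of the pentafluorophenyl member is central, and the transition state of the fluoro member is early.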